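`CCC[C@H:9]1[CH2:4][C:3](=O)[O:2]1>>CCC[CH:9]=[CH2:4].O=[C:3]=[O:2]`

`O=[C:3]1[CH2:4][C@@H:9](c2cccc(C(F)(F)F)c2)[O:2]1>>O=[C:3]=[O:2].FC(F)(F)c1cccc([CH:9]=[CH2:4])c1`

The two reactions drawn here belong to one class: read from left to right, each is a loss of carbon dioxide from a beta-lactone ([2+2] cycloreversion to an alkene).

Both reactions share one core: a four-membered ring of O2, C3, C4 and C9, in which C3 carries a carbonyl oxygen, C4 is a methylene carbon, and C9 carries one hydrogen and one substituent. The ring oxygen O2 is bonded to the carbonyl carbon C3 and to C9, which makes each reactant a cyclic ester, and C9 is a stereocentre in both drawings. In both reactions the ring comes apart at two opposite sides: C4-C3 breaks and C9-O2 breaks. The two other ring bonds stay in place: C4-C9 rises to a double bond, and O2-C3 rises to a double bond. The one group that differs is the substituent on C9. The propyl member has an unbranched propyl chain there, joined through its methylene end. The 3-(trifluoromethyl)phenyl member has a benzene ring there, joined through one ring carbon, with the trifluoromethyl group at the meta position of that ring. In each member the changed group sits directly on a reacting atom: C9 is one end of the breaking bond C9-O2. One product of both reactions is carbon dioxide, built from C3, O2 and the carbonyl oxygen. The other is an alkene with C4 as its methylene end and C9 as the carbon that bears the substituent: a terminal pentene from the propyl member, and a styrene with a meta trifluoromethyl group from the 3-(trifluoromethyl)phenyl member.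

No lower barrier is named where the two lie within 1.0 kcal/mol; the geometries come from B3LYP-D3(BJ)/def2-SVP for both levels; both members' barriers are counted from the reactant at its lowest located minimum; the barriers are given in electronic energy, in the gas phase.

The propyl member's barrier stands at 36.0 kcal/mol and the 3-(trifluoromethyl)phenyl member's at 33.5 kcal/mol at B3LYP-D3(BJ)/def2-SVP: the two lie 2.5 kcal/mol apart, and the 3-(trifluoromethyl)phenyl member has the lower barrier.

At B3LYP-D3(BJ)/def2-TZVP the barrier is 33.0 kcal/mol for the propyl member and 29.9 kcal/mol for the 3-(trifluoromethyl)phenyl member; between the two lies a gap of 3.1 kcal/mol, the 3-(trifluoromethyl)phenyl member being the lower.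

The change from B3LYP-D3(BJ)/def2-SVP to B3LYP-D3(BJ)/def2-TZVP moves the propyl member's barrier by -3.0 kcal/mol and the 3-(trifluoromethyl)phenyl member's by -3.6 kcal/mol; the gap, the 3-(trifluoromethyl)phenyl member's barrier less the propyl member's, goes from -2.5 kcal/mol to -3.1 kcal/mol: a move of 0.6 kcal/mol.

Across 196 counted pairs of 106 reactions in this class, a gap moves by 0.5 kcal/mol in the median where a barrier moves by 3.4 kcal/mol (sizes alone), and by 1.0 kcal/mol or less in eight pairs of ten; where the gap is called at B3LYP-D3(BJ)/def2-SVP, in 151 pairs, the order holds at B3LYP-D3(BJ)/def2-TZVP in 140, turns in none and is too close to call in 11; this pair is one of those counted.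

If a further pair of this class is in question, the gap at B3LYP-D3(BJ)/def2-SVP carries over to B3LYP-D3(BJ)/def2-TZVP as it is, within 1.0 kcal/mol in eight cases of ten; against a gap's 0.5 kcal/mol, a barrier's own median move is 3.4 kcal/mol: twice as much or more; none of these numbers says how accurate either level is.

This pair's own move of the gap, 0.6 kcal/mol, lies within the 1.0 kcal/mol that covers eight cases of ten; the pair's order holds: the 3-(trifluoromethyl)phenyl member has the lower barrier at B3LYP-D3(BJ)/def2-SVP and at B3LYP-D3(BJ)/def2-TZVP.

How often such an estimate holds was counted on some computed cases of the class; for further cases it may hold less often.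

The barriers are better taken from ωB97M-V/def2-TZVP, which on the same geometries gives 40.5 kcal/mol for the propyl member and 40.4 kcal/mol for the 3-(trifluoromethyl)phenyl member. By those values the two barriers are too close to rank.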